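Look at what sits on and next to the reacting atoms in this drawing: `Br[C:6]1=[CH:5][C@H:7]2CC[C@@H:3]1[C:8]2=[O:4]>>[O+:4]#[C-:8].Br[C:6]1=[CH:3]CC[CH:7]=[CH:5]1`. The step drawn here, read from left to right, is a cheletropic loss of carbon monoxide from a cyclic ketone to a diene. What is the molecule on the left? It is a bridged bicyclic ketone carrying a bromine atom. The carbonyl carbon C8, double-bonded to O4, is bonded to C3 and C7, and each of those two ring carbons bears one hydrogen. C3 is also bonded to C6, which bears the bromine and is drawn double to C5; C7 is also bonded to C5, which bears a hydrogen. A chain of two methylene groups also links C3 and C7. And on the right? You have two molecules. Carbon monoxide has C8 triple-bonded to O4, with a formal plus charge on O4 and a formal minus charge on C8. The other product is a six-membered ring with two carbon-carbon double bonds and one bromine atom, a bromocyclohexadiene. Which bonds are gone? C7-C8 and C3-C8 break. Which are new? C7-C5 and C6-C3 each rise to a double bond, and C5-C6 drops to a single bond. Reaction energies are differences between the separate, relaxed molecules of the two sides; only the level of the energy changes: the geometries are those of B3LYP-D3(BJ)/def2-SVP; the energies are electronic, in the gas phase. From B3LYP/def2-SVP to B3LYP-D3(BJ)/def2-SVP this step's reaction energy goes from 5.5 kcal/mol to 9.6 kcal/mol, a shift of +4.1 kcal/mol. In this class, with 454 steps counted, the median shift is +3.7 kcal/mol and eight of ten fall between +2.7 kcal/mol and +4.2 kcal/mol; this step, one of those counted, lies inside that span. For a further step in this class, add 3.7 kcal/mol to the value at B3LYP/def2-SVP, and the result estimates its reaction energy at B3LYP-D3(BJ)/def2-SVP, give or take 1.0 kcal/mol, that span's farthest reach from its median; such a margin covers the move from one level to the other and says nothing of the error left at the second. For this step the rule yields 5.5 kcal/mol plus 3.7 kcal/mol, that is 9.2 kcal/mol; the value computed at B3LYP-D3(BJ)/def2-SVP is 9.6 kcal/mol; the difference, 0.4 kcal/mol, is inside the margin.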